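Start with what is drawn. The reactant `N/[CH:3]=[CH:2]/[C:1](O)=[O:4]` is a chain of three carbons. C3 carries an amino group and one hydrogen, C2 carries only a hydrogen, and C1 is the carbon of a carboxylic acid group, bearing the hydroxyl group and the doubly bonded oxygen O4. In the product `N[C@H:3]1[O:4][C:1](O)=[CH:2]1` these four atoms make a ring of four. The bond C3-O4 forms. The bond C2-C3 drops to a single bond. The bond C1-C2 rises to a double bond. The bond C1-O4 drops to a single bond. The amino group stays on C3 and the hydroxyl group stays on C1, so both end up as substituents on the small ring.

What would one expect from these drawings alone? The forecaster reasoned that nothing is cleaved outright in this ring closure, so the path should pass through a single transition state without a stop on the way. The forecaster argued that the amino group pushes electron density along the chain into the acid group and thereby stabilizes the open form. It reasoned that this benefit would be given up once C3 becomes tetrahedral, and that the four-membered ring with a double bond inside should be costly to make. The forecaster concluded that the reaction should be uphill, and that the transition state should therefore look like the ring, with the new carbon-oxygen bond already short. On the barrier, the forecaster thought that the amino group would ease the attack of the oxygen on C3 somewhat, yet it expected closures of this type to remain very demanding.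

Now along the path, with two conventions set down: unless something else is named, an energy here is an electronic energy at B3LYP-D3(BJ)/def2-SVP in the gas phase, and a barrier is counted from the minimum at the reactant end of the path, and the bond orders are of Wiberg's kind, in the IAO basis. The thing to watch is the distance between the acid oxygen and the carbon that bears the amino group. The calculation gives that at 24% of the stretch of the path in which the bonds change the electronic energy at B3LYP-D3(BJ)/def2-SVP in the gas phase is 38.4 kcal/mol above the minimum at the reactant end of the path, with C3-O4 at 2.17 Å (bond order 0.17). Where is the top? According to the calculation, the transition state comes at 65% of the stretch of the path in which the bonds change. On its position: the blind forecast that the transition state would be late holds: judged by how far the bond changes have come, the transition state is late. The next place to look at the new bond is just beyond the top, where the calculation finds that at 75% of the stretch of the path in which the bonds change the electronic energy at B3LYP-D3(BJ)/def2-SVP in the gas phase is 43.4 kcal/mol above the minimum at the reactant end of the path, with C3-O4 at 1.79 Å (bond order 0.55). On the form of the path: the blind forecast that the path would run in one stage holds: the path runs in one stage.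

How high is the climb? The calculation gives a barrier of 43.7 kcal/mol in electronic energy above the minimum at the reactant end of the path at B3LYP-D3(BJ)/def2-SVP in the gas phase. Energies on the same geometries by the second method give a barrier of 41.1 kcal/mol in electronic energy above the minimum at the reactant end of the path at ωB97M-V/def2-TZVP//B3LYP-D3(BJ)/def2-SVP in the gas phase. On the height: the blind forecast of 43.0 kcal/mol for the barrier in electronic energy above the minimum at the reactant end of the path at B3LYP-D3(BJ)/def2-SVP in the gas phase came out 0.7 kcal/mol too low, which counts as a hit.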